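`CC(C)/[CH:2]=[S+:5]/[O-:4].C[C:6](C1CC1)=[CH2:3]`

Begin with the ring of five reacting atoms at the saddle point of this step, C2, C3, C6, O4 and S5, in the reaction `CC(C)/[CH:2]=[S+:5]/[O-:4].C[C:6](C1CC1)=[CH2:3]>>CC(C)[C@@H:2]1[S:5][O:4][C@:6](C)(C2CC2)[CH2:3]1`. What do you have on the left? One partner is a sulfine, `CC(C)/[CH:2]=[S+:5]/[O-:4]`. In it, C2 carries a hydrogen and an isopropyl group and is doubly bonded to S5; S5 bears a formal plus charge and is bonded to O4, which bears a formal minus charge. You are looking at a chain of three atoms, C2, S5 and O4, with a carbon at one end and an oxygen at the other. The other partner is the alkene `[CH2:3]=[C:6](C)C1CC1`: C3 is a methylene end, and C6 carries a methyl group and a cyclopropyl group.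

Now turn to the right side. What is joined to what in the product, `CC(C)[C@H:2]1[CH2:3][C@@:6](C)(C2CC2)[O:4][S:5]1`? The carbon end of the chain, C2, is bonded to the methylene end, C3, and the oxygen end, O4, is bonded to the substituted carbon, C6. That gives you two new bonds, C2-C3 and O4-C6. And the double bonds you saw on the left? C2-S5 drops to a single bond, and C3-C6 drops to a single bond. No bond breaks as drawn: each atom of the chain and of the alkene stays attached to its old neighbour. The formal charges on S5 and O4 are gone on the right. The product ring has five members, one sulfur, one oxygen and three carbons, with S5 and O4 adjacent. The isopropyl group stays on C2, the methyl and cyclopropyl groups stay on C6, and the three-membered ring comes through untouched. Both C2 and C6 are stereocentres in the product. The transition state of this step is exo. What does it take to reach it?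

Energies are electronic, at B3LYP-D3(BJ)/def2-SVP; the barrier is counted from the complex of the two partners; each number in a solvent rests on single points at the gas-phase geometries and is set against the gas phase; 0.5 kcal/mol or less counts as about the same. For this step the calculation gives a barrier of 14.1 kcal/mol in the gas phase. With the conductor-like model, acetonitrile leaves the barrier unchanged to the tenth of a kcal/mol; toluene leaves it unchanged to the tenth of a kcal/mol: both count as about the same as in the gas phase. With SMD, acetonitrile lowers the barrier by 0.1 kcal/mol; toluene lowers it by 0.1 kcal/mol: both count as about the same as in the gas phase. Which of the two continuum models is used, the conductor-like one or SMD, moves the barrier by no more than 0.5 kcal/mol for either solvent. The charges are IAO charges. The labelled atoms are C2, S5 and O4 of the sulfine and C3 and C6 of the alkene, and at them C2-C3 and O4-C6 form, and C2-S5 and C3-C6 drop to single bonds. The labelled atoms bear 0.31 e less charge, whatever its sign, at the transition state than at the reactant end of the path. In every 100 steps computed alike whose labelled atoms bear over 0.10 e less charge, signs aside, at the transition state, acetonitrile in the conductor-like model lowers the barrier in 31, raises it in 34 and leaves it about the same in 35: this step belongs to the 35 with about the same barrier; in SMD acetonitrile leaves this step's barrier about the same. B3LYP-D3(BJ)/def2-SVP puts this step's gas-phase barrier too low: on the same geometries ωB97M-V/def2-TZVP gives 21.3 kcal/mol.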